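`COC(=O)[C:3]1=[CH:5][C@@:2](C)([C:1](=O)OC)[CH:4]=[CH:9]1`

The forecaster thought first of the ester carbon C1 and of what its carbonyl group might do. What has to be known before anything else is the step itself: `COC(=O)[C:3]1=[CH:5][C@@:2](C)([C:1](=O)OC)[CH:4]=[CH:9]1>>COC(=O)[C:3]1=[CH:9][CH:4]=[C:2](C)[C@@H:5]1[C:1](=O)OC`. The step drawn here, read from left to right, is a [1,5]-sigmatropic shift of an acyl group around a cyclopentadiene ring.

What can be read from the drawing alone? In the reactant the ring carbon C2 carries a methyl group and the ester carbon C1, and the ring carbon C3 carries a second ester group. In the product C1-C5 is a new bond and C1-C2 is lost, so C5 bears a hydrogen and the ester group. C2-C4 rises to a double bond, and C2 keeps its methyl group. C3-C9 rises to a double bond as well, while C5-C3 and C9-C4 each drop to a single bond.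

How hard ought such a change to be? The forecaster reasoned that the carbonyl carbon could keep partial bonding to both ring ends at the transition state. It reasoned that overlap of the carbonyl π system with the ring carbons would make the step feasible. The forecaster argued that the move of the methyl group onto a double bond would give a push toward the product. From these points the forecaster inferred a figure for the barrier in free energy.

And the geometry? The forecaster pictured a bridged structure with C1 over the edge between C2 and C5. The forecaster expected C1-C2 to be longer than C1-C5 because the product side should be favoured and because of the quaternary C2; the first reason is mistaken, since by Hammond's postulate a favoured product points to an earlier transition state, with the breaking bond less stretched. The forecaster guessed a figure for each of the two distances. The forecaster concluded that the transition state would be central.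

Three things now have to be settled: the height of the barrier, the two distances, and the look of the transition state. Any energy needs its terms fixed beforehand. Barriers are counted from the minimum at the reactant end of the path; unless something else is named they are given in free energy (low modes after Grimme, 1 M), in the gas phase, at ωB97M-V/def2-TZVP//B3LYP-D3(BJ)/def2-SVP.

How high is the climb? The calculation arrives at a barrier in free energy (low modes after Grimme, 1 M) above the minimum at the reactant end of the path at ωB97M-V/def2-TZVP//B3LYP-D3(BJ)/def2-SVP in the gas phase that comes to 26.7 kcal/mol. The blind forecast of 26.0 kcal/mol for the barrier in free energy (low modes after Grimme, 1 M) above the minimum at the reactant end of the path at ωB97M-V/def2-TZVP//B3LYP-D3(BJ)/def2-SVP in the gas phase came out 0.7 kcal/mol too low, which counts as a hit.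

The other energy a sceptic asks for is the balance of the whole step. The computed path closes with a reaction energy in free energy (low modes after Grimme, 1 M) between the minima at the two ends of the path at ωB97M-V/def2-TZVP//B3LYP-D3(BJ)/def2-SVP in the gas phase that comes to -5.7 kcal/mol.

Now the distances. The new bond is C1-C5. The optimised structures show a C1-C5 distance of 1.53 Å at the product end of the path and a C1-C5 distance of 1.89 Å at the transition state. The forecast of 2.10 Å for C1-C5 came out 0.21 Å too long.

The bond that is lost is C1-C2. The computed path has a C1-C2 distance of 1.54 Å at the reactant end of the path and a C1-C2 distance of 1.88 Å at the transition state. The forecast of 2.20 Å for C1-C2 came out 0.32 Å too long. C1-C5 at the transition state, 1.89 Å, and C1-C2, 1.88 Å, are about the same.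

Distances alone leave open how much bonding each contact retains, and that has to be known as well. Charges are IAO charges and bond orders are Wiberg bond orders in the IAO basis, at B3LYP-D3(BJ)/def2-SVP. The saddle point carries a C1-C5 bond order of 0.43 at the transition state and a C1-C2 bond order of 0.44. Within the ring stand a C2-C4 bond order of 1.28 and a C3-C9 bond order of 1.34. Beside them stand a C5-C3 bond order of 1.31 and a C9-C4 bond order of 1.50.

What happens to the charge on the carbon in motion? The reactant end has C1 with a charge of 0.52 e at the reactant end of the path, and the saddle point has C1 with a charge of 0.52 e at the transition state. At the carbon it leaves, the reactant end has C2 with a charge of -0.01 e at the reactant end of the path, and the saddle point has C2 with a charge of 0.03 e at the transition state. At the carbon it reaches, the reactant end has C5 with a charge of -0.09 e at the reactant end of the path, and the saddle point has C5 with a charge of -0.12 e at the transition state.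

How far has each bond come? C1-C5 has made 46% of its change in bond order, and C1-C2 has made 52% of its change in bond order. The two forming and breaking bonds have made 49% of their change in bond order on average, with a synchronicity of 0.93 at the transition state.

Is there more than one stage to reckon with? Along the path the bonds change in one stage.

That leaves the look of the saddle point. The blind forecast that the transition state would be central holds: the transition state is central.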